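Faced with `CO[B:8](OC)[CH2:1][C:5]#[CH:9].C1COC([CH:2]=[O:6])O1>>CO[B:8](OC)[O:6][C@@H:2](C1OCCO1)[CH:9]=[C:5]=[CH2:1]`, the forecaster reasoned that the two methoxy groups would leave boron open to the carbonyl oxygen. The oxygen should then be able to coordinate well before the carbon-carbon bond is far along.

As drawn, from left to right, this step is a propargylboration of an aldehyde, in which the far end of the triple bond takes the carbonyl carbon over a ring of six.

Partner A is `[CH:9]#[C:5][CH2:1][B:8](OC)OC`, which bears C1, C5, B8 and C9, and partner B is `[O:6]=[CH:2]C1OCCO1`, which bears C2 and O6. C2 also bears a ring of five atoms with two oxygens in it. As drawn, C9-C2 and B8-O6 form, and C1-B8 breaks. C9-C5 drops to a double bond, C5-C1 rises to a double bond, and O6-C2 drops to a single bond.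

How high should the barrier be? The forecaster reasoned that the carbon bearing two ring oxygens would make the carbonyl carbon more electrophilic than in a simple alkyl aldehyde. That should lower the barrier and shift the transition state toward the reactant side. The forecaster expected the attacking alkyne carbon to be a weak nucleophile. It argued that the strong interaction between oxygen and boron would stabilise the developing allene. On balance the forecaster expected a barrier somewhat below what an unactivated aldehyde would need.

What should the transition state look like? The forecaster expected B8-O6 to lie close to a dative bond length, and it expected C1-B8 to stay near its resting value. The forecaster reasoned that the coordination would lead, that the breaking bond would lag and that the new carbon-carbon bond would still be long. From this it concluded that the transition state would be early.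

What motion carries the system across the saddle? The optimised structure has a single imaginary frequency of 231i cm-1. C9-C2 makes up 82% of the stretching of the three forming and breaking bonds in the imaginary mode, and B8-O6 makes up 12% of the stretching of the three forming and breaking bonds in the imaginary mode.

What length does the contact between oxygen and boron reach? The calculation has a B8-O6 distance of 1.37 Å at the product end of the path and a B8-O6 distance of 1.61 Å at the transition state. The forecast of 1.68 Å for B8-O6 is 0.07 Å longer than the calculated value and counts as a hit.

And the bond that breaks? Here the computed path offers a C1-B8 distance of 1.60 Å at the reactant end of the path and a C1-B8 distance of 1.72 Å at the transition state. The forecast of 1.72 Å for C1-B8 is exactly the calculated value and counts as a hit.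

Where is the new bond between the two carbons? The structure carries a C9-C2 distance of 2.31 Å and a C9-C2 distance of 1.51 Å at the product end of the path.

How high is the climb, and where does the path end? Barriers are counted from the complex of the two partners; unless something else is named they are given in electronic energy, in the gas phase, at ωB97M-V/def2-TZVP//B3LYP-D3(BJ)/def2-SVP. The step comes with a reaction energy in electronic energy between the minima at the two ends of the path at ωB97M-V/def2-TZVP//B3LYP-D3(BJ)/def2-SVP in the gas phase that comes to -42.7 kcal/mol. The climb itself is a barrier of 10.5 kcal/mol in electronic energy above the complex of the two partners at ωB97M-V/def2-TZVP//B3LYP-D3(BJ)/def2-SVP in the gas phase. The blind forecast of 16.0 kcal/mol for the barrier in electronic energy above the complex of the two partners at ωB97M-V/def2-TZVP//B3LYP-D3(BJ)/def2-SVP in the gas phase lies 5.5 kcal/mol over the calculated value.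

Which partner pays for reaching that geometry? The electronic distortion energy of partner A at B3LYP-D3(BJ)/def2-SVP in the gas phase, 32.9 kcal/mol, is larger than that of partner B, 7.3 kcal/mol. The contact of the partners brings an electronic interaction energy of -40.9 kcal/mol between the two distorted partners at the transition state at B3LYP-D3(BJ)/def2-SVP in the gas phase.

Which way does charge move between them? The charges are IAO charges and the bond orders are of Wiberg's kind, in the IAO basis, at B3LYP-D3(BJ)/def2-SVP. In the calculation, partner B has given up 0.11 e of charge at the transition state, and partner A has taken up 0.11 e of charge at the transition state.

How far have the three bonds come? B8-O6 has made 55% of its change in bond order at the transition state, and C9-C2 has made 23% of its change in bond order. C1-B8 has made 23% of its change in bond order. On average the three forming and breaking bonds stand at 34% of their change in bond order. The blind forecast that the transition state would be early holds: the saddle point is early.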